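A: Which bonds have to be made and broken in `FC(F)(F)[C:5]#[N+:3][O-:8].C1C[C:4](=[O:6])C1>>FC(F)(F)[C:5]1=[N:3][O:8][C:4]2(CCC2)[O:6]1`?

B: As drawn, from left to right, this step is a 1,3-dipolar cycloaddition of a nitrile oxide to a carbonyl group. Two bonds form, C5-O6 and O8-C4. No pair of bonded atoms is separated in the drawing, and what is lost is bond multiplicity: C5-N3 is drawn triple on the left and double on the right, and O6-C4 drops to a single bond.

The left side holds two molecules. The nitrile oxide `[O-:8][N+:3]#[C:5]C(F)(F)F` is trifluoroacetonitrile oxide: C5 bears the trifluoromethyl group and is triply bonded to N3, N3 carries a positive formal charge, and O8, bonded to N3, carries a negative one. The ketone `[O:6]=[C:4]1CCC1` is cyclobutanone, a four-membered ring of carbons in which C4 is the carbonyl carbon, with O6 doubly bonded to it and a methylene group on either side.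

The right side holds one molecule, `FC(F)(F)[C:5]1=[N:3][O:8][C:4]2(CCC2)[O:6]1`, with no formal charges. Its new five-membered ring runs C5, N3, O8, C4, O6 and back to C5, and it contains two oxygens, a nitrogen and two carbons. C4 is now a spiro centre: it belongs to this ring and to the four-membered ring, and it carries the two oxygens O6 and O8.

The two levels differ in how the energy is computed, not in the structures: the geometries are those of B3LYP-D3(BJ)/def2-SVP; the comparison is of electronic energies in the gas phase; by reaction energy is meant the difference between the separate, relaxed molecules of the two sides. For this step the calculation gives a reaction energy of -33.5 kcal/mol at B3LYP-D3(BJ)/def2-SVP and of -29.6 kcal/mol at B3LYP-D3(BJ)/def2-TZVP; the shift is +3.9 kcal/mol. Over 73 counted steps of this class, the shift has a median of +3.9 kcal/mol, eight of ten from +2.8 kcal/mol to +4.9 kcal/mol; this step is among those counted and lies inside that span. As to a further step of the class, the reaction energy at B3LYP-D3(BJ)/def2-TZVP is estimated as the one at B3LYP-D3(BJ)/def2-SVP plus 3.9 kcal/mol, allowing 1.1 kcal/mol, that span's farthest reach from its median; the margin is on the shift between the two levels alone, not on how accurate either level is. Worked on this step, -33.5 kcal/mol plus 3.9 kcal/mol makes -29.6 kcal/mol: the value at B3LYP-D3(BJ)/def2-TZVP, to the tenth. With the geometries unchanged, a better level, ωB97M-V/def2-TZVP, gives this step a reaction energy of -41.5 kcal/mol.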